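`C[N:6]1C[C:5]1(C)[O:2][CH:4]=O`

Bonds to make and break, at N6, C4, C5 and O2: `C[N:6]1C[C:5]1(C)[O:2][CH:4]=O>>C[N:6](C[C:5](C)=[O:2])[CH:4]=O`. The class of this step gathers steps that start from one molecule, drawn from two public data sets and recomputed alike, in each of which, as here, a carbon-nitrogen bond forms, a carbon-nitrogen bond breaks, a carbon-oxygen bond breaks and a carbon-oxygen single bond becomes a double bond. In the steps of one class the same bonds change and the same ones share an atom; the members have at most 10 non-hydrogen atoms.

The reactant is a formate ester on a three-membered ring. The ring is made of N6, C5 and a methylene carbon. N6 also carries a methyl group. C5 has no hydrogen of its own and carries a methyl group and O2. O2 is the ester oxygen and links C5 to C4, the formyl carbon, which bears one hydrogen and a doubly bonded oxygen. N6 and C4 are unbonded in the reactant, joined through C5 and O2. N6-C4 forms. C4-O2 breaks, N6-C5 breaks, and C5-O2 rises to a double bond. At the saddle point the reacting atoms N6, C4, O2 and C5 form a ring of four atoms. The product is an open chain holding a formamide and a methyl ketone: N6 now bears C4 beside its methyl group and the methylene carbon, and C5, with its methyl group and the methylene carbon, bears O2 as a ketone oxygen.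

Barriers from the minimum at the reactant end of the path, in electronic energy, in the gas phase, on geometries optimised at B3LYP-D3(BJ)/def2-SVP. At B3LYP/def2-SVP this step's barrier is 32.0 kcal/mol, at B3LYP-D3(BJ)/def2-SVP 31.3 kcal/mol: a move by -0.7 kcal/mol. For that change the class's median is -0.9 kcal/mol over 128 steps computed alike; eight of ten lie between -2.0 kcal/mol and -0.4 kcal/mol; this step lies inside that span. The class moves by -0.9 kcal/mol in the median, by less than its allowance; on a single step the median may help or not; for a next step computed alike expect the barrier at B3LYP-D3(BJ)/def2-SVP within 1.1 kcal/mol of its barrier at B3LYP/def2-SVP plus the class's median: it held in eight of ten or more of these steps. Taken as it is, this step's barrier at B3LYP/def2-SVP misses the one at B3LYP-D3(BJ)/def2-SVP by 0.7 kcal/mol; the class's median added gives a sum of 31.1 kcal/mol, 0.2 kcal/mol away: within the allowance. The 128 steps counted include this step.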